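Notes to self on this step. All the forecaster saw was the structures, the bonds that change, the level, the medium and what was asked; it saw no number of the calculation.

The step as drawn: `C/[N+:1]([CH2-:2])=[CH:8]/[C:6](C)=O.C[CH:7]=[CH2:5]>>C[N:1]1[CH2:2][C@@H:7](C)[CH2:5][C@H:8]1[C:6](C)=O`. As drawn, from left to right, this step is a 1,3-dipolar cycloaddition of an azomethine ylide to an alkene. Partner A is `[CH2-:2]/[N+:1](C)=[CH:8]\[C:6](C)=O`, which bears N1, C2, C6 and C8, and partner B is `[CH2:5]=[CH:7]C`, which bears C5 and C7.

Reading the drawing: N1 carries a methyl group and is bonded to C2, the methylene end, and to C8, which carries the acetyl group. Partner B is a three-carbon alkene, with C5 as its terminal carbon and C7 as the carbon that bears the methyl group. Two bonds form, C8-C5 and C2-C7, and C5-C7 and N1-C8 each drop to a single bond. The product is a five-membered ring with one nitrogen in it.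

The forecaster reasoned that the acetyl group would pull electron density toward the carbonyl. It reasoned, probably mistakenly, that C8 would then hold the largest share of the empty orbital of partner A; in such an ylide that share more likely lies on the methylene end, C2. It expected the filled orbital of partner B to be largest on C5. The forecaster concluded that the strongest interaction at the transition state would pair C8 with C5, and that this bond would be the shorter of the two. It thought C7 would be the less nucleophilic carbon. It expected C2-C7 to be the longer contact.

The forecaster pictured both forming bonds as still long at the transition state. It pictured partner A as already pyramidalized and partner B as starting to twist. It concluded that the transition state would be central, neither very early nor very late.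

For the barrier, the forecaster reasoned that partner B would bring no activating group and that the acetyl group would damp partner A. It expected the entropic penalty of bringing the partners together from their complex to come on top of the enthalpic part.

Now the calculation. The path runs in one stage. The transition state on this path has the exo shape and is s-cis at the carbonyl group on C8.

Distances come up for inspection here, one bond at a time. Start with the bond between the acetyl-bearing carbon and the terminal carbon of partner B. The optimised structure has C8-C5 at 2.49 Å at the transition state. The forecast of 2.20 Å for C8-C5 proved 0.29 Å too short. For scale, next to that stands C8-C5 at 1.57 Å at the product end of the path.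

Now the other forming bond, from the methylene end to the methyl-bearing carbon. The computed structure has C2-C7 at 2.22 Å at the transition state. The forecast of 2.45 Å for C2-C7 proved 0.23 Å too long. For scale again, there is C2-C7 at 1.55 Å at the product end of the path.

Distances give one view of the saddle point, and bonding gives another. A note on terms: by bond order is meant the Wiberg bond order in the IAO basis, by charge the IAO charge, at B3LYP-D3(BJ)/def2-SVP. How far has each forming bond come? The structure shows a bond order of 0.24 for C8-C5 at the transition state and a bond order of 0.36 for C2-C7. Among the bonds already in place there are a bond order of 1.58 for C5-C7, a bond order of 1.16 for C8-C6 and a bond order of 1.34 for C2-N1. In terms of progress, C8-C5 has covered 25% of the way to its product bond order, and C2-C7 has covered 36% of the way to its product bond order. On average the two forming bonds stand at 30% of their change in bond order. The blind forecast that the transition state would be central does not hold: the transition state is early.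

Next the orbitals of the two molecules. The list opens with the HOMO of partner A at -5.2 eV at B3LYP-D3(BJ)/def2-SVP and the LUMO of partner A at -1.3 eV at B3LYP-D3(BJ)/def2-SVP. On the other side stand the HOMO of partner B at -7.0 eV at B3LYP-D3(BJ)/def2-SVP and the LUMO of partner B at 0.4 eV at B3LYP-D3(BJ)/def2-SVP. The gap from the HOMO of partner A to the LUMO of partner B at B3LYP-D3(BJ)/def2-SVP, 5.6 eV, and the gap from the HOMO of partner B to the LUMO of partner A at B3LYP-D3(BJ)/def2-SVP, 5.8 eV, are about the same. Across the two molecules at the saddle point, partner A has given up 0.05 e of charge at the transition state, and partner B has taken up 0.05 e of charge at the transition state.

That leaves the energies. For all of them, unless the sentence names something else, read every energy as free energy (harmonic, 1 M) at ωB97M-V/def2-TZVP on geometries from B3LYP-D3(BJ)/def2-SVP in the gas phase and every barrier as measured from the complex of the two partners. The energy account opens with a reaction energy of -40.2 kcal/mol at ωB97M-V/def2-TZVP//B3LYP-D3(BJ)/def2-SVP in the gas phase, in free energy (harmonic, 1 M), between the minima at the two ends of the path.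

The cost of reaching the saddle point splits into distortion and interaction. The electronic distortion energy of partner A at B3LYP-D3(BJ)/def2-SVP in the gas phase, 11.4 kcal/mol, is larger than that of partner B, 7.7 kcal/mol. The 11.4 kcal/mol of electronic energy to distort partner A, the 7.7 kcal/mol of electronic energy to distort partner B and the electronic interaction energy of -17.1 kcal/mol between them add up to the barrier of 2.0 kcal/mol in electronic energy above the separated molecules at B3LYP-D3(BJ)/def2-SVP in the gas phase.

The calculation arrives in the end at a barrier of 14.1 kcal/mol at ωB97M-V/def2-TZVP//B3LYP-D3(BJ)/def2-SVP in the gas phase, in free energy (harmonic, 1 M), above the complex of the two partners. The blind forecast of 22.0 kcal/mol for the barrier in free energy (harmonic, 1 M) above the complex of the two partners at ωB97M-V/def2-TZVP//B3LYP-D3(BJ)/def2-SVP in the gas phase proved 7.9 kcal/mol too high.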